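In `c1ccc([C:2]#[N+:9][S-:7])cc1` the carbon C2 carries a phenyl ring and is joined by a triple bond to N9, which bears a formal positive charge. N9 is bonded in turn to S7, the terminal atom, which bears a formal negative charge and carries no further group. In `c1cc(C[C:1]#[CH:8])co1` the triple bond joins C8, a terminal carbon with one hydrogen, to C1, which carries a methylene group. That methylene group leads to a furan ring, attached at a carbon one atom removed from the ring oxygen. The phenyl ring sits directly on a reacting atom, and the furan ring stands one carbon away from one.

As drawn, the step reads `c1ccc([C:2]#[N+:9][S-:7])cc1.c1cc(C[C:1]#[CH:8])co1>>c1ccc(-[c:2]2[n:9][s:7][c:1](Cc3ccoc3)[cH:8]2)cc1`. The step drawn here, read from left to right, is a 1,3-dipolar cycloaddition of a nitrile sulfide to an alkyne. Two bonds form, C2-C8 and S7-C1. In the product C8 keeps its hydrogen and stands between C2 and C1, while N9 stands between C2 and S7. The product carries a new five-membered ring, with nitrogen and sulfur as neighbours in it. C2-N9 and C8-C1 are drawn as triple bonds in the reactants and as ring bonds in the product.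

Energies and distances have to come from the calculation. The setting, unless another is named: electronic energy, B3LYP-D3(BJ)/def2-SVP, the gas phase, with a barrier measured from the complex of the two partners. By bond order is meant the Wiberg bond order in the IAO basis, by charge the IAO charge.

Take the pairs C2 with C8 and S7 with C1: the point at 1% of the stretch of the path in which the bonds change has an electronic energy at B3LYP-D3(BJ)/def2-SVP in the gas phase of 14.9 kcal/mol above the complex of the two partners, with 2.57 Å for C2-C8 (bond order 0.06), 2.99 Å for S7-C1 (0.06). Where does the transition state lie? The transition state is reached at 22% of the stretch of the path in which the bonds change. What separates C2 from C8, and S7 from C1, at that transition state? The point at 22% of the stretch of the path in which the bonds change has an electronic energy at B3LYP-D3(BJ)/def2-SVP in the gas phase of 18.4 kcal/mol above the complex of the two partners, with 2.26 Å for C2-C8 (bond order 0.24), 2.81 Å for S7-C1 (0.20). How high is the climb to that transition state? The calculation gives a barrier of 18.4 kcal/mol above the complex of the two partners, in electronic energy at B3LYP-D3(BJ)/def2-SVP in the gas phase. Beside it stands a barrier of 20.6 kcal/mol above the complex of the two partners, in electronic energy at ωB97M-V/def2-TZVP//B3LYP-D3(BJ)/def2-SVP in the gas phase. Is this transition state early or late? Early or late is judged here by the bond orders: on average the two forming bonds have come 18% of their way at the transition state (early under 40%, late over 60%), which makes it early; the place on the way, in per cent of the stretch, is a second measure. Along the path the bonds change in one stage.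

The same two pairs of atoms, now joined as C2-C8 and S7-C1, are the ones to read once more: the point at 98% of the stretch of the path in which the bonds change has an electronic energy at B3LYP-D3(BJ)/def2-SVP in the gas phase of 52.5 kcal/mol below the complex of the two partners, with 1.47 Å for C2-C8 (bond order 1.17), 1.89 Å for S7-C1 (1.08). The path goes on beyond the point at 98% of that stretch: the energy there is still 17.2 kcal/mol above the minimum at the product end of the path. Overall the step has a reaction energy of -69.7 kcal/mol between the minima at the two ends of the path, in electronic energy at B3LYP-D3(BJ)/def2-SVP in the gas phase.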